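The forecaster thought first of a ketene adding across a cyclopropene double bond to build a four-membered ketone ring fused to the three-membered one. Let us put the structures on the board: partner A is `O=[C:7]=[CH:1]F`, which bears C1 and C7, and partner B is `C[C:8]1=[CH:5]C1`, which bears C5 and C8. As drawn, two bonds form, C7-C5 and C1-C8. C7 is the central carbon of the cumulated system and carries the oxygen. C1 is its neighbour and carries the fluorine. On the other molecule C8 carries the methyl group and C5 carries a hydrogen.

Now the reasoning from the structures alone. The forecaster reasoned that C7 would be the electrophilic site and would make its bond to the ring carbon well before the terminal carbon closed the ring. It reasoned that the methyl group would stabilise positive character building up on C8, so that the alkene would attack through C5. The fluorine was expected to make C7 more electrophilic and so to speed that attack. The forecaster therefore expected a short C7-C5 distance and a long C1-C8 distance at the transition state. On the energy, the forecaster argued that the unusually reactive ring double bond should bring the barrier below that of a simple alkene, and that the fluorine and the methyl group should help further. On the position, the forecaster reasoned that only one of the two bonds would be substantially made at the saddle point, so the transition state should sit early.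

We turn to the calculation and begin with geometry. For the bond at the central carbon, the optimised saddle point has C7-C5 at 1.95 Å at the transition state. On this distance, the forecast of 2.10 Å for C7-C5 came out 0.15 Å too long, which counts as a hit. The ring-closing contact comes next, and there we find C1-C8 at 2.74 Å. The forecast of 2.85 Å for C1-C8 came out 0.11 Å too long, which counts as a hit.

How far have the two bonds come electronically? One convention before we write anything down: by bond order is meant the Wiberg bond order in the IAO basis, by charge the IAO charge, at B3LYP-D3(BJ)/def2-SVP. With that fixed, C7-C5 has covered 37% of the way to its product bond order at the transition state, and C1-C8 has covered 13% of the way to its product bond order. We also note that on average the two forming bonds stand at 25% of their change in bond order. Where the saddle point lies along the path is then the question, and the blind forecast that the transition state would be early holds: the saddle point is early.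

We can also ask which way the electrons move between the two molecules. In the computed structure partner B has given up 0.21 e of charge at the transition state. The frontier orbitals can be written beside that, and the gap from the HOMO of partner A to the LUMO of partner B at B3LYP-D3(BJ)/def2-SVP, 7.0 eV, is larger than the gap from the HOMO of partner B to the LUMO of partner A at B3LYP-D3(BJ)/def2-SVP, 4.3 eV.

That leaves the height of the climb. For the energies we fix the convention once: what follows is electronic energy at ωB97M-V/def2-TZVP on geometries from B3LYP-D3(BJ)/def2-SVP in the gas phase wherever nothing else is named, with each barrier counted from the complex of the two partners. From the complex up to the saddle point the calculation gives a barrier in electronic energy above the complex of the two partners at ωB97M-V/def2-TZVP//B3LYP-D3(BJ)/def2-SVP in the gas phase that comes to 9.8 kcal/mol. As for the height, the blind forecast of 11.0 kcal/mol for the barrier in electronic energy above the complex of the two partners at ωB97M-V/def2-TZVP//B3LYP-D3(BJ)/def2-SVP in the gas phase came out 1.2 kcal/mol too high, which counts as a hit.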